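Question: which bonds change in `C[C@@H:7](c1ccoc1)[OH:6].C1CC[C:3](=[O:4])C1>>C[C:7](c1ccoc1)=[O:6].C1CC[CH:3]([OH:4])C1`, how far does the barrier of this step differ between two kinds of calculation, and what is there to allow for on a next step of its class?

Answer: in `C[C@@H:7](c1ccoc1)[OH:6]`, C7 carries four different groups: a methyl group, a furan ring, the hydroxyl group with O6 and H6, and the hydrogen H7. This makes the molecule a secondary alcohol, with C7 a stereocentre as drawn. The furan ring has five members, one of them oxygen, and it is bound to C7 through a ring carbon that is one atom removed from that ring oxygen. In `C1CC[C:3](=[O:4])C1`, which is cyclopentanone, C3 is the carbonyl carbon of a five-membered ring of carbons. It is double-bonded to O4, and its two other bonds go to ring methylene groups. Neither C3 nor O4 carries a hydrogen. As drawn, from left to right, this step is an uncatalysed transfer of two hydrogens from an alcohol to a carbonyl group.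

Six atoms react: C7, O6 and H7 and H6 of the alcohol, and C3 and O4 of the ketone. No atom carries a formal charge on either side of the reaction. H7 passes from carbon to carbon, and H6 passes from oxygen to oxygen. Two bonds form, H7-C3 and H6-O4. Two bonds break, H7-C7 and O6-H6. C7-O6 rises to a double bond, and C3-O4 drops to a single bond. The furan ring, the methyl group and the four ring methylene groups keep all their bonds. The new carbonyl group of `C[C:7](c1ccoc1)=[O:6]` lies at C7, which has lost its stereocentre, and in `C1CC[CH:3]([OH:4])C1` C3 now bears the former H7 and the new hydroxyl group.

Gas phase, electronic energies, barriers from the separated molecules; the geometries come from B3LYP-D3(BJ)/def2-SVP. The barrier of this step: 26.3 kcal/mol at B3LYP/def2-SVP; 18.5 kcal/mol at B3LYP-D3(BJ)/def2-SVP; the move, -7.8 kcal/mol. In its class, 38 steps computed alike, the same change comes to -4.9 kcal/mol in the median and to between -7.0 kcal/mol and -4.0 kcal/mol in eight of ten: this step lies under the lower end of that span. The barrier at B3LYP/def2-SVP with the class's median added came within 2.1 kcal/mol of the barrier at B3LYP-D3(BJ)/def2-SVP in eight of ten or more of these steps: allow for as much on a next step of the class. This step's own sum, 21.4 kcal/mol, misses its barrier at B3LYP-D3(BJ)/def2-SVP by 2.9 kcal/mol: more than the allowance. This step's barrier is better taken from ωB97M-V/def2-TZVP, which on the same geometries gives 27.8 kcal/mol.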